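Let us put the step on the board: `c1(C(C)=O)[c:4](c(c(COc2ccc(cc2)-c2nn[nH]n2)cc1)C)[O-:3].[CH3:9][Cl:1]>>[CH3:9][O:3][c:4]1c(C)c(ccc1C(=O)C)COc1ccc(cc1)-c1nn[nH]n1.[Cl-:1]`.

The forecaster pictured O3 attacking C9 from the back and Cl1 leaving on the opposite side. It expected O3, C9 and Cl1 to stand almost in a line around a nearly planar methyl group.

In kind, the step is a displacement of halide from an alkyl halide by an aryloxide.

Reading the drawing ourselves, we see O3 bonded to C4, and the ring atoms on either side of C4 carry the acetyl group and a methyl group. One bond forms, O3-C9, and one breaks, C9-Cl1.

What height should we write down for this? The forecaster expected the charged oxygen and the chloromethane to attract each other. It reasoned that the electronic energy of the saddle point should lie close to that of the separate partners. The forecaster argued that the charge on O3 should spread into the ring and into the neighbouring acetyl group. It expected a weakened nucleophile for that reason. The forecaster concluded that the electronic barrier from the separate species should be positive. Then the forecaster argued that bringing two molecules together at standard pressure should add a free-energy cost, since translational and rotational freedom would be lost. The forecaster inferred its free-energy barrier from those two terms.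

For the lengths, the forecaster reasoned that a stabilised oxygen nucleophile would give a reaction only moderately downhill. It expected a fairly central transition state. It expected C9-Cl1 to be stretched beyond its length in the reactant, and it expected O3-C9 to stay clearly above its length in the product.

Now we turn to the calculation. Behind both energies and geometries stands OrbMol v2 (a neural network potential). Barriers start from the separated molecules, as gas-phase free energy (298 K and 1 atm, low modes after Grimme), unless noted.

We begin with the height of the step. The calculation arrives at a 23.2 kcal/mol barrier. The blind forecast of 15.0 kcal/mol for the barrier was 8.2 kcal/mol too low. For the step as drawn, we write beside it a reaction energy of 11.8 kcal/mol, between the isolated, relaxed molecules of both sides. Measured that way and at this level, the step is uphill, so the guess of a moderately downhill reaction did not hold. The path was traced from a single initial conformer.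

How far have the bonds changed at the transition state? Wiberg bond orders and charges are those of GFN2-xTB. The two bonds at C9 show an O3-C9 bond order of 0.41 at the saddle point and a C9-Cl1 bond order of 0.45. The link from the oxygen to the ring shows a C4-O3 bond order of 1.28. And where is the charge? The substrate has given up charge at the transition state, and the chloromethane has taken up charge at the transition state.

That leaves the lengths on the board. For the bond to chlorine we have C9-Cl1 measuring 1.80 Å in the path's first minimum and C9-Cl1 at 2.31 Å at the transition state. The forecast of 2.22 Å for C9-Cl1 came out 0.09 Å too short. On the bond to oxygen we read O3-C9 at 1.44 Å at the product end and O3-C9 at 1.94 Å at the saddle point. The guess of 1.93 Å for O3-C9 proved 0.01 Å too short. The potential approximates ωB97M-V with def2-TZVPD. The uphill reaction energy belongs to the gas phase, where nothing solvates the small halide ion; in a polar solvent such an alkylation as a rule runs downhill.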